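Notes to self on the nitrile oxide cycloaddition. On first seeing the structures, the forecaster thought of a 1,3-dipolar cycloaddition that should close the ring in one kinetic event. It reasoned that the two new sigma bonds would grow at different rates.

What the drawings show, before any of that reasoning. The whole step is `N#C[C:2]#[N+:8][O-:4].CO/[CH:1]=[CH:3]/C=O>>CO[C@@H:1]1[O:4][N:8]=[C:2](C#N)[C@H:3]1C=O`. For naming, partner A is `N#C[C:2]#[N+:8][O-:4]`, which bears C2, O4 and N8, and partner B is `CO/[CH:1]=[CH:3]/C=O`, which bears C1 and C3. In partner A the cyano group sits on C2, C2 is triply bonded to N8 as drawn, and N8 carries the formal positive charge next to the formally negative O4. In partner B the methoxy group sits on C1 and the formyl group on C3, with a double bond between C1 and C3. Two bonds form: C2-C3 is a new bond, and O4-C1 is a new bond as well. The product `CO[C@@H:1]1[O:4][N:8]=[C:2](C#N)[C@H:3]1C=O` is a five-membered ring holding one oxygen and one nitrogen, and the methoxy, formyl and cyano groups stay as substituents on its three carbons. C3-C1 drops to a single bond on the way, and the triple bond of C2-N8 drops to a double bond.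

Now the forecaster's chain of thought. The forecaster reasoned that the cyano group would drain electron density from partner A, so that C2 should be the electrophilic terminus. It thought that O4 would stay the comparatively nucleophilic end. On partner B, the forecaster argued that the methoxy group should push density onto C3, and that the formyl group would pull only some of it back. The forecaster concluded that C2-C3 should therefore be the tighter contact at the saddle point, while O4-C1 was expected to remain a stretched one. For the energy, the forecaster assumed that the s-cis arrangement would cost something. It judged that an electrophilic dipole matched with a push-pull alkene should still react readily, and that a barrier counted from a pre-reaction complex would come out low. With both new bonds expected to be long, the forecaster pictured a ring that would be unclosed at the saddle point, so it expected an early transition state.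

On to the computed geometry. The reacting atoms form a ring of five atoms at the saddle point, with the formyl group s-cis to the reacting C1-C3 double bond. The carbon-carbon contact comes up as the opening question, and the optimised structure has C2-C3 at 2.23 Å at the transition state. On this distance, the forecast of 2.12 Å for C2-C3 came out 0.11 Å too short, which counts as a hit. For scale, the finished bond is C2-C3 at 1.51 Å at the product end of the path. The carbon-oxygen contact is the other one to check, and the saddle point shows O4-C1 at 2.42 Å at the transition state. The forecast of 2.60 Å for O4-C1 came out 0.18 Å too long. The closed ring ends up with O4-C1 at 1.46 Å at the product end of the path.

How do the electrons look at that geometry? A convention to note down: the charges are IAO charges and the bond orders are of Wiberg's kind, in the IAO basis, at B3LYP-D3(BJ)/def2-SVP. In those terms, the bond order of C2-C3 at the transition state, 0.27, is larger than that of O4-C1, 0.17. Averaged over the pair, the two forming bonds have made 23% of their change in bond order on average at the transition state. As for where the saddle point sits, the blind forecast that the transition state would be early holds: this is an early transition state. The flow of charge between the molecules is worth a line too: partner A has taken up 0.15 e of charge at the transition state.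

Energies come at the end of these notes. The convention: unless something else is named, an energy here is an electronic energy at ωB97M-V/def2-TZVP on geometries from B3LYP-D3(BJ)/def2-SVP in the gas phase, and a barrier is counted from the complex of the two partners. A breakdown of the climb from separated molecules is available, and the 20.3 kcal/mol of electronic energy to distort partner A, the 5.9 kcal/mol of electronic energy to distort partner B and the electronic interaction energy of -16.8 kcal/mol between them add up to the barrier of 9.4 kcal/mol in electronic energy above the separated molecules at B3LYP-D3(BJ)/def2-SVP in the gas phase. The ring closure itself comes with a reaction energy of -44.2 kcal/mol in electronic energy between the minima at the two ends of the path at ωB97M-V/def2-TZVP//B3LYP-D3(BJ)/def2-SVP in the gas phase. Counted from the complex, the calculation finds a 16.3 kcal/mol barrier in electronic energy above the complex of the two partners at ωB97M-V/def2-TZVP//B3LYP-D3(BJ)/def2-SVP in the gas phase. Set against that number, the blind forecast of 10.5 kcal/mol for the barrier in electronic energy above the complex of the two partners at ωB97M-V/def2-TZVP//B3LYP-D3(BJ)/def2-SVP in the gas phase came out 5.8 kcal/mol too low.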